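Which bonds are new and which are gone across `COc1ccc([C@@H:5]([C:7]#[C:4]C)[O:2][S:9]C)cc1>>COc1ccc([CH:5]=[C:7]=[C:4](C)[S@:9](C)=[O:2])cc1`, and what sits at the atoms that carry them?

As drawn, from left to right, this step is a [2,3]-sigmatropic rearrangement of a propargylic sulfenate to an allenyl sulfoxide.

On the left, C5 carries one hydrogen, a para-methoxyphenyl ring, O2 and C7. C7 is joined by a triple bond to C4, and C4 carries a methyl group. O2 links C5 to S9, and S9 carries a methyl group of its own, which gives S9 two neighbours in the sulfenate. On the right stands an allene with a sulfoxide group on one end. C5 is the end of the allene that bears the para-methoxyphenyl ring, C7 is its middle carbon, and C4 is the end that bears the methyl group and the sulfur. S9 now has three neighbours: C4, O2 and the carbon of its methyl group.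

One bond is new on the product side: C4-S9 forms. One bond is gone: C5-O2 breaks, and O2 leaves C5 while remaining bonded to S9. Three further bonds differ between the two drawings. C7-C5 rises to a double bond, O2-S9 rises to a double bond, and C4-C7, a triple bond on the left, is a double bond on the right. At the transition state, C4, C7, C5, O2 and S9 form a ring of five atoms. The drawing marks a defined configuration at C5 in the sulfenate and at S9 in the sulfoxide.

Each reaction energy is taken between the reactant and the product, each at its lowest located minimum; the geometries come from B3LYP-D3(BJ)/def2-SVP and stay the same at both levels; the energies are electronic, in the gas phase.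

From B3LYP-D3(BJ)/def2-SVP to B3LYP-D3(BJ)/def2-TZVP this step's reaction energy goes from 2.7 kcal/mol to -9.0 kcal/mol; that is a shift of -11.7 kcal/mol; the reaction energy's sign turns between the two levels.

For this class (89 counted steps), the shift has a median of -11.8 kcal/mol, eight of ten from -12.8 kcal/mol to -11.3 kcal/mol; this step is among those counted and lies inside that span.

On a further step of the class, its reaction energy at B3LYP-D3(BJ)/def2-SVP less 11.8 kcal/mol stands for the one at B3LYP-D3(BJ)/def2-TZVP, allowing 1.0 kcal/mol, as far as that span reaches from the median; it is the shift's spread that the margin measures: how near either level comes to the true value is another matter.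

This step by the rule: 2.7 kcal/mol less 11.8 kcal/mol comes to -9.1 kcal/mol; the calculation at B3LYP-D3(BJ)/def2-TZVP has -9.0 kcal/mol; 0.1 kcal/mol apart, inside the margin.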